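`C=C/[CH:5]=[N+:1](/C)[O-:9].C[C:4](C)=[N:3]C(F)(F)F`

The ring in which the bonds change holds five reacting atoms at the saddle point, C5, N1, O9, N3 and C4, and the step that closes it is drawn as `C=C/[CH:5]=[N+:1](/C)[O-:9].C[C:4](C)=[N:3]C(F)(F)F>>C=C[C@H:5]1[N:1](C)[O:9][N:3](C(F)(F)F)[C:4]1(C)C`. The step drawn here, read from left to right, is a 1,3-dipolar cycloaddition of a nitrone to an imine. This way round is one of two ways in which these two partners could add; calculation alone does not settle which way such partners take in an experiment.

Read from the left, C5 carries the vinyl group and is doubly bonded to N1. N1 carries a methyl group and O9, with the formal positive charge on N1 and the formal negative charge on O9. In the partner, C4 carries two methyl groups and is doubly bonded to N3, and N3 carries the trifluoromethyl group. Two bonds form, C5-C4 and O9-N3. C5-N1 drops to a single bond. C4-N3 drops to a single bond as well. The product holds these atoms in a ring of five, with the vinyl group on C5. The transition state considered here has the exo shape.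

The saddle point and the minima on both sides were optimised at B3LYP-D3(BJ)/def2-SVP in the gas phase; every other level named below is a single point on those structures. What remains open can be put as questions. How high is the barrier for this step at each level, and how large is the reaction energy? How far do the numbers differ from one level to the next?

In all that comes next, energies are given in electronic energy at B3LYP-D3(BJ)/def2-SVP in the gas phase and a barrier is counted from the separated molecules, unless something else is named. The reference for every shift is a 24.6 kcal/mol barrier at B3LYP-D3(BJ)/def2-SVP in the gas phase, in electronic energy, above the separated molecules. Beside it stands a 14.2 kcal/mol reaction energy at B3LYP-D3(BJ)/def2-SVP in the gas phase, in electronic energy, between the separate, relaxed molecules of the two sides.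

The single points begin on the same basis set, with B3LYP/def2-SVP. This single point yields a 35.0 kcal/mol barrier at B3LYP/def2-SVP//B3LYP-D3(BJ)/def2-SVP in the gas phase, in electronic energy, above the separated molecules. Its counterpart for the two sides is a 24.2 kcal/mol reaction energy at B3LYP/def2-SVP//B3LYP-D3(BJ)/def2-SVP in the gas phase, in electronic energy, between the separate, relaxed molecules of the two sides. In electronic energy in the gas phase, the change from B3LYP-D3(BJ)/def2-SVP to B3LYP/def2-SVP//B3LYP-D3(BJ)/def2-SVP raises the barrier, counted from the separated molecules, by 10.4 kcal/mol.

Next comes a change of basis set alone, to B3LYP-D3(BJ)/6-31G(d). Here the calculation has a 24.4 kcal/mol barrier at B3LYP-D3(BJ)/6-31G(d)//B3LYP-D3(BJ)/def2-SVP in the gas phase, in electronic energy, above the separated molecules. Paired with it is a 12.4 kcal/mol reaction energy at B3LYP-D3(BJ)/6-31G(d)//B3LYP-D3(BJ)/def2-SVP in the gas phase, in electronic energy, between the separate, relaxed molecules of the two sides. In electronic energy in the gas phase, the change from B3LYP-D3(BJ)/def2-SVP to B3LYP-D3(BJ)/6-31G(d)//B3LYP-D3(BJ)/def2-SVP moves the barrier, counted from the separated molecules, by 0.2 kcal/mol: the two values count as about the same.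

A different functional on the original basis set is PBE0-D3(BJ)/def2-SVP. Its single point yields a 22.3 kcal/mol barrier at PBE0-D3(BJ)/def2-SVP//B3LYP-D3(BJ)/def2-SVP in the gas phase, in electronic energy, above the separated molecules. Alongside comes an 8.1 kcal/mol reaction energy at PBE0-D3(BJ)/def2-SVP//B3LYP-D3(BJ)/def2-SVP in the gas phase, in electronic energy, between the separate, relaxed molecules of the two sides. In electronic energy in the gas phase, the change from B3LYP-D3(BJ)/def2-SVP to PBE0-D3(BJ)/def2-SVP//B3LYP-D3(BJ)/def2-SVP lowers the barrier, counted from the separated molecules, by 2.3 kcal/mol.

The remaining level, ωB97M-V/def2-TZVP, differs in functional and in basis set. The single point there yields a 29.6 kcal/mol barrier at ωB97M-V/def2-TZVP//B3LYP-D3(BJ)/def2-SVP in the gas phase, in electronic energy, above the separated molecules. With it goes a 9.5 kcal/mol reaction energy at ωB97M-V/def2-TZVP//B3LYP-D3(BJ)/def2-SVP in the gas phase, in electronic energy, between the separate, relaxed molecules of the two sides. In electronic energy in the gas phase, the change from B3LYP-D3(BJ)/def2-SVP to ωB97M-V/def2-TZVP//B3LYP-D3(BJ)/def2-SVP raises the barrier, counted from the separated molecules, by 5.0 kcal/mol.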